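`CC(C)(C)[c:2]1[n:11][n:6][cH:8][n:9][n:4]1.CO[C:7]#[CH:1]>>CO[C:7]1=[CH:1][C@H:8]2[N:6]=[N:11][C@:2]1(C(C)(C)C)[N:4]=[N:9]2`

`CC(C)(C)[c:2]1[n:11][n:6][cH:8][n:9][n:4]1.[CH:7]#[CH:1]>>CC(C)(C)[C@:2]12[N:11]=[N:6][C@H:8]([N:9]=[N:4]1)[CH:1]=[CH:7]2`

Each of the two reactions drawn here, read from left to right, is a Diels-Alder reaction of an azine with an alkyne.

In both reactions the same six-membered ring reacts: C2, N11, N6, C8, N9 and N4 make up a ring of two carbon atoms and four nitrogen atoms, with a tert-butyl group on C2 and a hydrogen on C8. Its partner is an alkyne with the triple bond C7-C1, and C1 carries a hydrogen in both reactions. Two bonds form, C2-C7 and C8-C1, and no bond is drawn as breaking. C2 and C8 stand opposite each other in the ring, and the two alkyne carbons span them. In the ring, C2-N4, C2-N11, N6-C8 and N9-C8 drop to single bonds, while N4-N9 and N11-N6 rise to double bonds; C7-C1 drops to a double bond. The one group that differs stands on C7, an atom that gains a bond: the methoxy member has a methoxy group there, joined through its oxygen, and the hydrogen member has a hydrogen. Each product is a bicycle with C2 and C8 as bridgeheads, linked by three two-atom bridges: N11-N6, N4-N9 and C7-C1, each a double bond.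

For either member a barrier is the height above the separated molecules; the level and the medium stay the same throughout: B3LYP-D3(BJ)/def2-SVP, in the gas phase; two barriers that lie 1.0 kcal/mol or less apart count as too close to call; one set of geometries, from B3LYP-D3(BJ)/def2-SVP, serves both kinds of energy, and the harmonic frequencies come from there too; the free energies are for 298.15 K, each molecule taken as an ideal gas at 1 atm; the free energy, unlike the electronic energy, counts that two separate molecules give up free motion to reach one saddle point. In electronic energy, the methoxy member has a barrier of 14.7 kcal/mol and the hydrogen member one of 13.9 kcal/mol; the gap, 0.8 kcal/mol, is too close to call. For the methoxy member the barrier in free energy is 28.6 kcal/mol, for the hydrogen member it is 26.1 kcal/mol: the hydrogen member has the lower barrier, by 2.5 kcal/mol. The barriers move by +13.9 kcal/mol for the methoxy member and by +12.2 kcal/mol for the hydrogen member between electronic energy and free energy; taken as the hydrogen member's barrier less the methoxy member's, the gap is -0.8 kcal/mol in electronic energy and -2.5 kcal/mol in free energy, a move of 1.7 kcal/mol. Taking the counted pairs of the class together, 150 pairs of 119 reactions, the median size of a barrier's move is 13.5 kcal/mol, that of a gap's move 1.1 kcal/mol; 1.7 kcal/mol or less is the move of eight gaps in ten; taken over the 74 pairs whose gap is called in electronic energy: the same order in free energy in 43, the other order in 1, too close to call in 30; this pair is among those counted. As for a further pair of this class, the estimate of the gap in free energy is the gap in electronic energy, to within 1.7 kcal/mol in eight cases of ten; the barriers themselves move at least twice as far: 13.5 kcal/mol in the median against 1.1 kcal/mol; these numbers are on the change of the kind of energy alone, not on how true the harmonic treatment is. Worked on this pair: a move of 1.7 kcal/mol, within the allowance of 1.7 kcal/mol; the order of the two is too close to call in electronic energy and called in free energy, with the hydrogen member the lower.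

How often such an estimate holds was counted on some computed cases of the class; for further cases it may hold less often.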